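The bonds to be made and broken are read from the drawn reaction `COC(=O)[C:7](C#N)=[N+:5]=[N-:3].CO[CH:8]=[CH2:1]>>COC(=O)[C@@:7]1(C#N)[N:5]=[N:3][C@H:8](OC)[CH2:1]1`. The step drawn here, read from left to right, is a 1,3-dipolar cycloaddition of a diazo compound to an alkene. Two new bonds stand on the product side, C7-C1 and N3-C8. C7-N5 drops to a single bond, C1-C8 drops to a single bond, and no pair of atoms bonded on the reactant side is separated. The left-hand molecule is a diazo compound and a methyl ester: its diazo carbon C7 carries the ester group and the cyano group and is doubly bonded to N5, which has the formal positive charge, and N5 is doubly bonded to N3, which has the formal negative charge. C7 carries no hydrogen. The second molecule is methyl vinyl ether, whose double bond joins C8, which carries the methoxy group and one hydrogen, to the terminal methylene carbon C1. The product is a single neutral molecule with a five-membered ring, running C7, N5, N3, C8, C1, and with a double bond between N5 and N3. Neither ring nitrogen carries a substituent or a formal charge. C7 and C8 are both drawn as stereocentres, each with its configuration specified. One set of geometries, optimised at B3LYP-D3(BJ)/def2-SVP, serves both levels; a reaction energy is the difference between the separate, relaxed molecules of the two sides; all energies are electronic energies in the gas phase. At M06-2X/def2-TZVP this step's reaction energy is -23.9 kcal/mol; at ωB97M-V/def2-TZVP it is -28.4 kcal/mol; the shift is -4.5 kcal/mol. In this class, with 719 steps counted, the median shift is -4.3 kcal/mol, with eight of ten between -4.9 kcal/mol and -3.6 kcal/mol; this step, one of those counted, lies inside that span. For a further step of this class, the reaction energy at ωB97M-V/def2-TZVP is estimated as the one at M06-2X/def2-TZVP less 4.3 kcal/mol, give or take 0.7 kcal/mol, that span's farthest reach from its median; such a margin covers the move from one level to the other and says nothing of the error left at the second. For this step the rule yields -23.9 kcal/mol less 4.3 kcal/mol, that is -28.2 kcal/mol; the calculation at ωB97M-V/def2-TZVP has -28.4 kcal/mol; the difference, 0.2 kcal/mol, is inside the margin.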